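Start with what is drawn: `CC[N+:3](=[CH2:2])[O-:1].N#C/[CH:8]=[CH:4]/C#N>>CC[N:3]1[CH2:2][C@@H:8](C#N)[C@H:4](C#N)[O:1]1`. In the nitrone `CC[N+:3](=[CH2:2])[O-:1]`, N3 is bonded to C2 and to O1, and it carries an ethyl group. The other member starts from the nitrone `[CH2:2]=[N+:3]([O-:1])CC(=O)OC`, where the same position carries a (methoxycarbonyl)methyl group, an ester on a methylene. The alkene `N#C/[CH:8]=[CH:4]/C#N` is the partner in both reactions, with one cyano group on C8 and one on C4. Nothing else differs between the two. Two bonds form in each reaction, C2-C8 and O1-C4. The product `CC[N:3]1[CH2:2][C@@H:8](C#N)[C@H:4](C#N)[O:1]1` has a five-membered ring holding N3, C2, C8, C4 and O1. The varied group stays on N3, an atom that gains no new bond. N3 is next door to C2 and O1, the two nitrone atoms that do.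

The forecaster reasoned that the two cyano groups would make the alkene strongly electron-poor and that the nitrone would donate electrons into it. It expected the ester to pull electron density through the methylene and make the nitrone a weaker donor. The forecaster expected the ethyl group to release a little density and improve that donation. The forecaster thought the methylene spacer would damp the effect. It concluded that the ethyl nitrone should have the lower barrier, and it guessed a figure for the gap.

The setting, unless another is named: electronic energy, ωB97M-V/def2-TZVP//B3LYP-D3(BJ)/def2-SVP, the gas phase, with a barrier measured from the separated molecules. On the direction of the effect, the blind forecast that the ethyl member would have the lower barrier does not hold: the barrier in electronic energy above the separated molecules at ωB97M-V/def2-TZVP//B3LYP-D3(BJ)/def2-SVP in the gas phase for the (methoxycarbonyl)methyl member, 2.3 kcal/mol, is lower than that for the ethyl member, 6.1 kcal/mol. As for the size of the gap, the blind forecast of 1.5 kcal/mol for the gap by which the ethyl member would lie below the other, both barriers taken in electronic energy above the separated molecules at ωB97M-V/def2-TZVP//B3LYP-D3(BJ)/def2-SVP in the gas phase, came out 5.3 kcal/mol too large. With the ester-bearing group on N3, the barrier in electronic energy above the separated molecules at ωB97M-V/def2-TZVP//B3LYP-D3(BJ)/def2-SVP in the gas phase of the (methoxycarbonyl)methyl member lies 3.8 kcal/mol below that of the ethyl member.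

Now to each member's transition state, where the reacting atoms form a ring of five atoms. The questions are how long C2-C8 and O1-C4 are and how far each has come. The bond orders are of Wiberg's kind, in the IAO basis, at B3LYP-D3(BJ)/def2-SVP. Across the pair, the two members are about the same in the C2-C8 distance, the O1-C4 distance, the mean share of their change in bond order that the two forming bonds have made and the synchronicity, all at the transition state. On the position along the path, the transition state is central in both members.

The step ends at the ring `CCN1C[C@@H](C#N)[C@H](C#N)O1` for the ethyl member and at `COC(=O)CN1C[C@H](C#N)[C@@H](C#N)O1` for the other. At this product end, the reaction energy in electronic energy between the separate, relaxed molecules of the two sides at ωB97M-V/def2-TZVP//B3LYP-D3(BJ)/def2-SVP in the gas phase for the (methoxycarbonyl)methyl member, -34.9 kcal/mol, is lower than that for the ethyl member, -31.6 kcal/mol. Back at the barriers, the barrier in electronic energy above the separated molecules at B3LYP-D3(BJ)/def2-SVP in the gas phase for the (methoxycarbonyl)methyl member, -3.8 kcal/mol, is lower than that for the ethyl member, 1.9 kcal/mol.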